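`C=C[N:6]=[N+:4]=[N-:8].CC(=O)OCC[C:9]#[CH:5]>>C=C[n:6]1[n:4][n:8][c:9](CCOC(C)=O)[cH:5]1`

`C=C[N:6]=[N+:4]=[N-:8].c1cncc(C[C:9]#[CH:5])c1>>C=C[n:6]1[n:4][n:8][c:9](Cc2cccnc2)[cH:5]1`

Each of the two reactions drawn here, read from left to right, is a 1,3-dipolar cycloaddition of an azide to an alkyne.

The azide is the same in the acetoxymethyl member and the 3-pyridyl member: vinyl azide, a chain of three nitrogens, N6, N4 and N8, with a vinyl group on N6 and N8 as the free end. The alkyne core is the same as well: a terminal alkyne with a hydrogen on C5 and a methylene carbon on C9. In both reactions two bonds form, N6-C5 and N8-C9, and no bond is drawn as breaking. C5-C9 is a triple bond in the alkyne and a ring bond in the product.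

The one change lies on that methylene carbon. In the acetoxymethyl member it carries an acetoxymethyl group, a second methylene bonded to the oxygen of an acetate ester. In the 3-pyridyl member it carries a 3-pyridyl group, a six-membered ring with one nitrogen. Each group hangs from the carbon next to C9, with that carbon between the group and the reacting atoms. Each product is a five-membered triazole ring with three nitrogens in a row, the vinyl group on one of them, a hydrogen on one ring carbon and the member's side chain on the other.

A gap is called only where it is larger than 1.0 kcal/mol; either member's barrier starts from the separated molecules; the energies at both levels rest on the geometries optimised at B3LYP-D3(BJ)/def2-SVP; the barriers are given in electronic energy, in the gas phase.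

For the acetoxymethyl member the barrier at B3LYP/def2-SVP is 21.0 kcal/mol, for the 3-pyridyl member it is 19.2 kcal/mol, a gap of 1.8 kcal/mol with the 3-pyridyl member as the lower.

The acetoxymethyl member comes to a barrier of 14.2 kcal/mol at B3LYP-D3(BJ)/def2-SVP, the 3-pyridyl member to one of 14.4 kcal/mol; at 0.2 kcal/mol apart the two are too close to call.

The barriers move by -6.8 kcal/mol for the acetoxymethyl member and by -4.8 kcal/mol for the 3-pyridyl member between B3LYP/def2-SVP and B3LYP-D3(BJ)/def2-SVP; taken as the 3-pyridyl member's barrier less the acetoxymethyl member's, the gap is -1.8 kcal/mol at B3LYP/def2-SVP and +0.2 kcal/mol at B3LYP-D3(BJ)/def2-SVP, a move of 2.0 kcal/mol.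

With 420 pairs of 327 reactions of this class counted, a single barrier moves by a median of 6.4 kcal/mol, the gap of a pair by a median of 0.6 kcal/mol, signs left aside; eight of ten gaps stay within 1.4 kcal/mol; the order that is called at B3LYP/def2-SVP, in 213 pairs, stands at B3LYP-D3(BJ)/def2-SVP in 163, is turned round in 7 and is too close to call in 43; this pair is among those counted.

Turning to a further pair of the class, take the gap at B3LYP/def2-SVP as the estimate of the gap at B3LYP-D3(BJ)/def2-SVP, usually to within 1.4 kcal/mol; the barriers themselves move at least twice as far: 6.4 kcal/mol in the median against 0.6 kcal/mol; these numbers leave aside how near either level comes to the truth.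

Here the gap moves by 2.0 kcal/mol, which is beyond the allowance of 1.4 kcal/mol; the order of the two is called at B3LYP/def2-SVP and too close to call at B3LYP-D3(BJ)/def2-SVP.

How often such an estimate holds was counted on some computed cases of the class; for further cases it may hold less often.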